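`C[C:6]#[CH:9].C1CCC([S:4][OH:2])C1>>C/[CH:6]=[CH:9]/[S@:4](C1CCCC1)=[O:2]`

`C[C:6]#[CH:9].c1cncc([S:4][OH:2])c1>>C/[CH:6]=[CH:9]/[S@@:4](c1cccnc1)=[O:2]`

Read from left to right, both reactions drawn here are of one class: each is a syn addition of a sulfenic acid to an alkyne over five centres, giving the vinyl sulfoxide.

The single change between the two structures lies on sulfur: S4 carries a cyclopentyl ring in the cyclopentyl member and a 3-pyridyl ring in the 3-pyridyl member. The cyclopentyl ring is a saturated carbon ring of five atoms, joined to S4 through one of its carbons. The 3-pyridyl ring is a pyridine ring of six atoms, joined to S4 through a carbon that has one ring carbon between it and the nitrogen. The rest of each sulfenic acid is the same: S4 is bonded to O2, and O2 to H2. The alkyne is propyne in both members, with its methyl group on C6, its terminal carbon C9, and C6-C9 drawn as a triple bond. In each reaction two bonds form and one breaks: C9-S4 forms, C6-H2 forms, and O2-H2 breaks. The varied group sits directly on S4, an atom that gains a bond. Each product is a vinyl sulfoxide: C6 carries the methyl group and the former H2, C9 carries S4, C6-C9 is drawn as a double bond, and S4 bears its ring and a double bond to O2. The methyl group and S4 are drawn trans.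

All barriers here are electronic energies in the gas phase; gaps of 1.0 kcal/mol or less are left uncalled; a barrier means, for both members, the height above the separated molecules; the energies at both levels rest on the geometries optimised at B3LYP-D3(BJ)/def2-SVP.

The barriers at B3LYP-D3(BJ)/def2-SVP are 11.1 kcal/mol for the cyclopentyl member and 12.3 kcal/mol for the 3-pyridyl member: the two lie 1.2 kcal/mol apart, and the cyclopentyl member has the lower barrier.

At B3LYP-D3(BJ)/def2-TZVP, the cyclopentyl member has a barrier of 12.8 kcal/mol and the 3-pyridyl member one of 13.2 kcal/mol; with 0.4 kcal/mol between the two, the barriers are too close to call.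

Set against B3LYP-D3(BJ)/def2-SVP, B3LYP-D3(BJ)/def2-TZVP moves the cyclopentyl member's barrier by +1.7 kcal/mol and the 3-pyridyl member's by +0.9 kcal/mol: the gap (the 3-pyridyl member's barrier less the cyclopentyl member's) goes from +1.2 kcal/mol to +0.4 kcal/mol and so moves by 0.8 kcal/mol.

Across 212 counted pairs of 169 reactions in this class, the median size of a barrier's move is 1.8 kcal/mol, that of a gap's move 0.3 kcal/mol; 0.6 kcal/mol or less is the move of eight gaps in ten; of the 99 pairs whose gap is called at B3LYP-D3(BJ)/def2-SVP, the order at B3LYP-D3(BJ)/def2-TZVP is the same in 86, the reverse in none and too close to call in 13; the count takes in this pair too.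

Turning to a further pair of the class, the gap at B3LYP-D3(BJ)/def2-SVP stands for the gap at B3LYP-D3(BJ)/def2-TZVP, give or take 0.6 kcal/mol in eight cases of ten; against a gap's 0.3 kcal/mol, a barrier's own median move is 1.8 kcal/mol: twice as much or more; these numbers are on the change of level alone, not on how true either level is.

For this pair the gap's move is 0.8 kcal/mol: beyond the 0.6 kcal/mol that covers eight cases of ten; the order of the two is called at B3LYP-D3(BJ)/def2-SVP and too close to call at B3LYP-D3(BJ)/def2-TZVP.

How often such an estimate holds was counted on some computed cases of the class; for further cases it may hold less often.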